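Start with what sits on the reacting atoms as drawn: `C=[CH2:6].[H]/N=[C:8](/C)[OH:9]>>[H]/N=[C:8](/C)[CH:6]=C.[OH2:9]`. A carbon-carbon bond forms, a hydrogen-oxygen bond forms, a carbon-hydrogen bond breaks and a carbon-oxygen bond breaks: this step and the other members of its class, steps that start from two molecules, taken from a public data set and computed anew, share this pattern of bonds. In the steps of one class the same bonds change and the same ones share an atom; the members have at most 10 non-hydrogen atoms. Ethene is one partner. C6 is one of its two carbons; it carries H6 and one other hydrogen, and its double bond runs to a methylene end. The other partner is the imidic acid form of acetamide. Its reacting carbon, C8, bears a methyl group, the hydroxyl oxygen O9 and a double bond to a nitrogen with one hydrogen on it. C8 has no hydrogen of its own, and O9 has one. Each reacting carbon sits in a double bond, C6 to carbon and C8 to nitrogen. Both molecules are neutral as drawn, and neither holds a ring. Across the two partners, C6-H6 breaks and C8-O9 breaks; C8-C6 forms and O9-H6 forms. At the saddle point the reacting atoms form a ring of four atoms: going round, C8, C6, H6 and O9. On the product side C8 bears a vinyl group through the new C8-C6 bond, where the hydroxyl oxygen stood, and O9 leaves as water, holding H6 beside the hydrogen it already had. Electronic energies in the gas phase, barriers from the separated molecules; both levels on geometries from B3LYP-D3(BJ)/def2-SVP. 80.7 kcal/mol at B3LYP/def2-SVP, 75.7 kcal/mol at B3LYP-D3(BJ)/def2-SVP: this step's barrier moves by -5.0 kcal/mol between the two. Of its class 72 steps are computed alike: for them that move has a median of -5.5 kcal/mol, and eight of ten lie between -7.0 kcal/mol and -4.1 kcal/mol: this step lies inside that span. For a next step computed alike expect the barrier at B3LYP-D3(BJ)/def2-SVP within 1.5 kcal/mol of its barrier at B3LYP/def2-SVP plus the class's median: it held in eight of ten or more of these steps. Left as it stands, this step's 80.7 kcal/mol at B3LYP/def2-SVP lies 5.0 kcal/mol from its barrier at B3LYP-D3(BJ)/def2-SVP; once the median is added the distance is 0.5 kcal/mol (the sum: 75.2 kcal/mol): within the allowance. The 72 steps counted include this step.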